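Bonds to make and break, read off `[N-:2]=[N+:1]=[O:8].Fc1ccc([C:9]#[CH:6])cc1>>Fc1ccc(-[c:9]2[o:8][n:1][n:2][cH:6]2)cc1`: O8-C9 and N2-C6 are new, and no bond is gone outright. The step drawn here, read from left to right, is a 1,3-dipolar cycloaddition of nitrous oxide to an alkyne. On the left, nitrous oxide is `[N-:2]=[N+:1]=[O:8]`, an open chain of three atoms running N2, N1, O8. As drawn, N2 is the end atom with the formal negative charge, N1 is the middle atom with the formal positive charge, and O8 is the other end atom with no formal charge. Its partner is the alkyne `Fc1ccc([C:9]#[CH:6])cc1`, with the triple bond C9-C6 at the end of the molecule. C6 is the end carbon and bears one hydrogen. C9 bears a benzene ring, and that ring has a fluorine para to C9. On the right stands one molecule, `Fc1ccc(-[c:9]2[o:8][n:1][n:2][cH:6]2)cc1`, with a new five-membered ring made of one oxygen, two nitrogens and two carbons, in the sequence O8, N1, N2, C6, C9. O8-N1 drops to a single bond. C9-C6 is a triple bond on the left and a ring bond on the right. The product carries no formal charges. Both levels are run on one set of geometries, from B3LYP-D3(BJ)/def2-SVP; a reaction energy is the difference between the separate, relaxed molecules of the two sides; all energies are electronic energies in the gas phase. This step's reaction energy is -43.0 kcal/mol at M06-2X/def2-TZVP and -46.1 kcal/mol at ωB97M-V/def2-TZVP: the reaction energy shifts by -3.1 kcal/mol. In this class, with 119 steps counted, the shift has a median of -3.3 kcal/mol, eight of ten from -3.9 kcal/mol to -3.0 kcal/mol; among those counted, this step lies inside that span. For a further step of this class, its reaction energy at M06-2X/def2-TZVP less 3.3 kcal/mol stands for the one at ωB97M-V/def2-TZVP; 0.6 kcal/mol is the margin (how far that span reaches from its median); what the margin covers is the shift's spread among the counted steps, not the error of either level. Applied to this step, the rule turns -43.0 kcal/mol into -46.3 kcal/mol (less 3.3 kcal/mol); the value computed at ωB97M-V/def2-TZVP is -46.1 kcal/mol, a gap of 0.2 kcal/mol, inside the margin; taken over unchanged, the value at M06-2X/def2-TZVP would lie 3.1 kcal/mol from the one at ωB97M-V/def2-TZVP.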